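`FC(F)[C:9](CCC/[CH:7]=[CH:5]/[CH:2]=[CH2:4])=[CH2:1]`

Look first at what sits on the reacting atoms. C9 carries the difluoromethyl group and the three-carbon tether, and its double bond runs to C1, a bare methylene end. The other end of the tether is C7, which bears one hydrogen and starts the chain through C5 and C2 to C4, another bare methylene end. We write the step out on the board: `FC(F)[C:9](CCC/[CH:7]=[CH:5]/[CH:2]=[CH2:4])=[CH2:1]>>FC(F)[C@@:9]12CCC[C@H:7]1[CH:5]=[CH:2][CH2:4][CH2:1]2`. The step drawn here, read from left to right, is an intramolecular Diels-Alder reaction.

Two bonds form, C4-C1 and C7-C9. C1-C9 drops to a single bond, C4-C2 and C5-C7 drop to single bonds, and C2-C5 rises to a double bond. The drawn product holds a six-membered ring fused to a five-membered ring. We follow the path with the trans ring fusion.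

What would one expect from these structures alone? The forecaster reasoned that both bonds would grow within one concerted event, in one stage. The forecaster reasoned that the substituents on C9 and the short tether would constrain the C7-C9 contact. C4-C1 should close freely between two unsubstituted ends, and C4-C1 should therefore change before C7-C9. The forecaster expected a central transition state. The forecaster thought the trans arrangement of the tether would add to the barrier. It reasoned that the difluoromethyl group would give the C1-C9 double bond little electronic help.

One convention for the whiteboard: the setting, unless another is named: electronic energy, B3LYP-D3(BJ)/def2-SVP, the gas phase, with a barrier measured from the minimum at the reactant end of the path. Bond orders are Wiberg bond orders in the IAO basis.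

Where along the path does the transition state come? The transition state comes at 47% of the stretch of the path in which the bonds change. At that point we look at C4-C1 and C7-C9: once 47% of the stretch of the path in which the bonds change lies behind, the electronic energy at B3LYP-D3(BJ)/def2-SVP in the gas phase has come to 20.3 kcal/mol above the minimum at the reactant end of the path; C4-C1 measures 2.24 Å (bond order 0.38), C7-C9 measures 2.24 Å (0.32).

Do C4-C1 and C7-C9 change together or one after the other? At the transition state, C4-C1 and C7-C9 are about equally far along. Read bond by bond, C4-C1 reaches half of its change at 54% of the stretch of the path in which the bonds change, and C7-C9 reaches half of its change at 58% of that stretch. For the sequence, the blind forecast that C4-C1 would change before C7-C9 along the path stays open: the calculation does not settle it. As to where the saddle point sits, the blind forecast that the transition state would be central does not hold: at the transition state the two forming bonds stand, on average, at 36% of their change in bond order; under 40% counts as early and over 60% as late, so it is early; the per cent of the stretch measures something else, the place on the way. The blind forecast that the path would run in one stage holds: the path runs in one stage.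

How high is the climb to the saddle point? The calculation gives a barrier of 24.3 kcal/mol at ωB97M-V/def2-TZVP//B3LYP-D3(BJ)/def2-SVP in the gas phase, in electronic energy, above the minimum at the reactant end of the path. Beside it stands a barrier of 20.3 kcal/mol at B3LYP-D3(BJ)/def2-SVP in the gas phase, in electronic energy, above the minimum at the reactant end of the path. The blind forecast of 29.0 kcal/mol for the barrier in electronic energy above the minimum at the reactant end of the path at B3LYP-D3(BJ)/def2-SVP in the gas phase turned out 8.7 kcal/mol too high.

We return to C4-C1 and C7-C9: once 97% of the stretch of the path in which the bonds change lies behind, the electronic energy at B3LYP-D3(BJ)/def2-SVP in the gas phase has come to 17.8 kcal/mol below the minimum at the reactant end of the path; C4-C1 measures 1.65 Å (bond order 0.96), C7-C9 measures 1.71 Å (0.88). The point at 97% of that stretch is not the path's end: its energy stands 13.7 kcal/mol above the minimum at the product end of the path. For the whole step, the calculation arrives at a -31.5 kcal/mol reaction energy at B3LYP-D3(BJ)/def2-SVP in the gas phase, in electronic energy, between the minima at the two ends of the path.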